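`C[C@:8]12C[C@H](C(N)=O)[C@H:6]([N:2]=[N:3]1)[N:5]=[N:1]2>>C[C:8]1=[N:3][N:2]=[CH:6][C@@H](C(N)=O)C1.[N:5]#[N:1]`

`C[C@@H]1C[C@:8]2(C)[N:3]=[N:2][C@H:6]1[N:5]=[N:1]2>>C[C@@H]1C[C:8](C)=[N:3][N:2]=[CH:6]1.[N:5]#[N:1]`

One class holds both reactions shown: taken from left to right as drawn, either one is a retro-Diels-Alder loss of dinitrogen from the bridged adduct of an azine and an alkene or allene.

Same in both: the left-hand side is one bridged molecule, with C8 and C6 as bridgeheads. Three bridges join them: N3 and N2 with a double bond between them, N1 and N5 with a double bond between them, and a two-carbon bridge with a methylene at the C8 end. Each right-hand side holds two molecules. One is dinitrogen, made of N1 and N5. The other is a six-membered ring. Its ring atoms are C8, N3, N2, C6 and the two bridge carbons.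

Bonds, for both members: C8-N1 and N5-C6 break. C8-N3 rises to a double bond, C6-N2 rises to a double bond, and N2-N3 drops to a single bond. N1-N5, double on the left, is a triple bond on the right.

Note to self: the methyl group on C8 stands in both members and is not the change. The changed group stands on the bridge carbon bonded to C6: a carbamoyl group in the carbamoyl member, a methyl group in the methyl member. That puts it next to C6 on the left-hand side, with the methylene between it and C8. On the right-hand side it stands on that same ring carbon, next to C6, which now carries the C6-N2 double bond.

Reaction energies are ranked with their signs, the more negative being the lower, and not ranked at 1.0 kcal/mol or less apart; the four numbers rest on the structures optimised at B3LYP-D3(BJ)/def2-SVP, on which the harmonic frequencies are computed at the same level; for both members the reaction energy is taken between the separate, relaxed molecules of the two sides, right-hand side less left-hand side; the four reaction energies are computed at B3LYP-D3(BJ)/def2-SVP for the gas phase; a molecule's zero-point-corrected energy takes in, beside the electronic energy, the energy that its harmonic vibrations keep at absolute zero.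

In electronic energy the carbamoyl member shows a reaction energy of -34.3 kcal/mol, the methyl member one of -32.2 kcal/mol, so that the carbamoyl member lies 2.1 kcal/mol lower.

Taken in the zero-point-corrected energy, the reaction energy is -38.1 kcal/mol in the carbamoyl member's case and -36.4 kcal/mol in the methyl member's; the difference comes to 1.7 kcal/mol, and the lower value belongs to the carbamoyl member.

The methyl member's reaction energy less the carbamoyl member's equals the energy of an exchange on paper, in which the methyl member's reaction runs forwards and the carbamoyl member's backwards.

The carbamoyl member's reaction energy shifts by -3.8 kcal/mol between electronic energy and the zero-point-corrected energy; the methyl member's shifts by -4.2 kcal/mol; that takes the difference from +2.1 kcal/mol to +1.7 kcal/mol: a change of 0.4 kcal/mol.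

For this class the count runs over 416 pairs, which draw on 385 reactions: this change of the kind of energy shifts a reaction energy by 4.1 kcal/mol and the difference within a pair by 0.1 kcal/mol, median sizes; in eight pairs out of ten the difference changes by at most 0.2 kcal/mol; a lower member is named in electronic energy in 191 pairs; in the zero-point-corrected energy that member stays lower in 183, gives way in none, and the call is too close in 8; the pairs counted for the class include this pair.

For a pair of the class that was not counted, estimate the difference in the zero-point-corrected energy by the one in electronic energy; eight times out of ten the two lie within 0.2 kcal/mol; the lower member stays the lower in 183 of 191 pairs that can be ranked; one reaction energy alone shifts by 4.1 kcal/mol in the median, at least double the 0.1 kcal/mol of a difference; the accuracy of the harmonic treatment is not what these counts test.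

In this pair the difference changes by 0.4 kcal/mol, outside the rule's 0.2 kcal/mol; and the carbamoyl member keeps the lower reaction energy from electronic energy to the zero-point-corrected energy.

How often such an estimate holds was counted on some computed cases of the class; for further cases it may hold less often.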